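`C[C@@H:5]1[CH:6]=[C:1](C2CC2)[CH2:4][S:9]1(=O)=O`

I start with the groups. S9 carries two oxygens and sits in a five-membered ring, bonded to C4 and C5. C5 carries a methyl group. C4 is a methylene. C1 carries a cyclopropyl group and is double-bonded to C6.

The step as drawn: `C[C@@H:5]1[CH:6]=[C:1](C2CC2)[CH2:4][S:9]1(=O)=O>>C/[CH:5]=[CH:6]/[C:1](C1CC1)=[CH2:4].O=[S:9]=O`. As drawn, from left to right, this step is a cheletropic loss of sulfur dioxide from a 3-sulfolene to a diene. C5-S9 breaks. C4-S9 breaks. C5-C6 rises to a double bond, C1-C4 rises to a double bond, and C6-C1 drops to a single bond. The organic fragment leaves as a diene, and sulfur leaves with both oxygens.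

What should that cost? The forecaster reasoned that the price would lie in stretching two strong carbon-sulfur bonds at once before the diene conjugation had developed. The methyl group on C5 should ease the climb by helping that end carry partial positive or radical character. The cyclopropyl group on C1 should ease it too through its bent bonds. The forecaster judged that the barrier would lie a little under that of the bare ring. The forecaster reasoned that losing two carbon-sulfur sigma bonds would outweigh one extra carbon-carbon pi bond plus conjugation. It expected the products to lie uphill of the ring.

Now I need a number. I fix the convention: barriers are counted from the reactant at its lowest located minimum; unless something else is named they are given in electronic energy, in the gas phase, at ωB97M-V/def2-TZVP//B3LYP-D3(BJ)/def2-SVP. The calculation puts the climb at a barrier of 32.8 kcal/mol in electronic energy above the reactant at its lowest located minimum at ωB97M-V/def2-TZVP//B3LYP-D3(BJ)/def2-SVP in the gas phase. The blind forecast of 31.0 kcal/mol for the barrier in electronic energy above the reactant at its lowest located minimum at ωB97M-V/def2-TZVP//B3LYP-D3(BJ)/def2-SVP in the gas phase was 1.8 kcal/mol too low, which counts as a hit.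

I keep the same saddle point and change the kind of energy. Zero-point motion comes in first. I write down a barrier of 30.9 kcal/mol in electronic energy with zero-point energy above the reactant at its lowest located minimum at ωB97M-V/def2-TZVP//B3LYP-D3(BJ)/def2-SVP in the gas phase. The enthalpy of activation is the enthalpy difference between the transition state and the reactant, which adds zero-point and thermal terms to the electronic difference. For that quantity I get a barrier of 31.2 kcal/mol in enthalpy above the reactant at its lowest located minimum at ωB97M-V/def2-TZVP//B3LYP-D3(BJ)/def2-SVP in the gas phase. The next kind along comes out as a barrier of 30.4 kcal/mol in free energy (harmonic, 1 atm) above the reactant at its lowest located minimum at ωB97M-V/def2-TZVP//B3LYP-D3(BJ)/def2-SVP in the gas phase. The vibrations can be treated another way. That gives a barrier of 30.3 kcal/mol in free energy (low modes after Grimme, 1 atm) above the reactant at its lowest located minimum at ωB97M-V/def2-TZVP//B3LYP-D3(BJ)/def2-SVP in the gas phase. The standard state is my last switch. It brings a barrier of 30.3 kcal/mol in free energy (low modes after Grimme, 1 M) above the reactant at its lowest located minimum at ωB97M-V/def2-TZVP//B3LYP-D3(BJ)/def2-SVP in the gas phase.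

Now the starting point of the count. One molecule goes in. The minimum at the reactant end of the path is a starting point of its own. Here I read a barrier of 32.8 kcal/mol in electronic energy above the minimum at the reactant end of the path at ωB97M-V/def2-TZVP//B3LYP-D3(BJ)/def2-SVP in the gas phase.

Where does the step lead? I commit to a reaction energy of 14.9 kcal/mol in electronic energy between the minima at the two ends of the path at ωB97M-V/def2-TZVP//B3LYP-D3(BJ)/def2-SVP in the gas phase. The geometry's own method gives a reaction energy of 2.3 kcal/mol in electronic energy between the minima at the two ends of the path at B3LYP-D3(BJ)/def2-SVP in the gas phase. My final figure is a reaction energy of 18.3 kcal/mol in electronic energy between the separate, relaxed molecules of the two sides at ωB97M-V/def2-TZVP//B3LYP-D3(BJ)/def2-SVP in the gas phase. The blind forecast of 15.0 kcal/mol for the reaction energy in electronic energy between the separate, relaxed molecules of the two sides at ωB97M-V/def2-TZVP//B3LYP-D3(BJ)/def2-SVP in the gas phase was 3.3 kcal/mol too low.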